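The bonds change in a ring of six reacting atoms at the saddle point of this step: `C/[CH:1]=[CH:7]/[CH:6]=[CH2:4].Clc1ccccc1[CH:3]=[O:8]>>C[C@@H:1]1[CH:7]=[CH:6][CH2:4][C@@H:3](c2ccccc2Cl)[O:8]1`. C1, C7, C6 and C4 come from the diene `[CH2:4]=[CH:6]/[CH:7]=[CH:1]/C`, and C3 and O8 come from the aldehyde `[O:8]=[CH:3]c1ccccc1Cl`. The methyl group sits on C1, and the chlorophenyl ring hangs on C3. The step drawn here, read from left to right, is a hetero-Diels-Alder reaction of a diene with a heterodienophile.

The drawing shows that two bonds must form: C4-C3 and C1-O8. C3-O8 drops to a single bond. C4-C6 and C7-C1 drop to single bonds, and C6-C7 rises to a double bond. The product `C[C@@H]1C=CC[C@@H](c2ccccc2Cl)O1` is a six-membered ring holding one oxygen, with the methyl group and the chlorophenyl ring on the two carbons joined to that oxygen.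

The saddle point found in the calculation is exo. It and the minima on both sides were optimised at B3LYP-D3(BJ)/def2-SVP, and each other level here is a single point on those structures. Anyone planning a reaction from a paper meets a barrier as a number at some level. So the open questions are plain ones. How high is the barrier at the level of the geometry? How far does the number differ from level to level? How much energy does the ring closure release at each level?

Throughout, energies are given in electronic energy at B3LYP-D3(BJ)/def2-SVP in the gas phase and a barrier is counted from the separated molecules, unless something else is named.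

Take the shifts before the barriers. Begin with the first single point: going from B3LYP-D3(BJ)/def2-SVP to M06-2X/6-31G(d)//B3LYP-D3(BJ)/def2-SVP, in electronic energy in the gas phase, raises the barrier, counted from the separated molecules, by 2.0 kcal/mol. With the basis set changed, going from B3LYP-D3(BJ)/def2-SVP to M06-2X/6-311+G(d,p)//B3LYP-D3(BJ)/def2-SVP, in electronic energy in the gas phase, raises the barrier, counted from the separated molecules, by 3.3 kcal/mol. The other functional comes next: going from B3LYP-D3(BJ)/def2-SVP to ωB97X-D/6-311+G(d,p)//B3LYP-D3(BJ)/def2-SVP, in electronic energy in the gas phase, raises the barrier, counted from the separated molecules, by 5.4 kcal/mol. With the remaining basis set, going from B3LYP-D3(BJ)/def2-SVP to ωB97X-D/def2-TZVP//B3LYP-D3(BJ)/def2-SVP, in electronic energy in the gas phase, raises the barrier, counted from the separated molecules, by 7.0 kcal/mol.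

Now the barriers themselves, in the same order, beginning from the level of the geometry. That level has a barrier of 17.1 kcal/mol above the separated molecules, in electronic energy at B3LYP-D3(BJ)/def2-SVP in the gas phase. The first single point comes to a barrier of 19.1 kcal/mol above the separated molecules, in electronic energy at M06-2X/6-31G(d)//B3LYP-D3(BJ)/def2-SVP in the gas phase. The second one has a barrier of 20.4 kcal/mol above the separated molecules, in electronic energy at M06-2X/6-311+G(d,p)//B3LYP-D3(BJ)/def2-SVP in the gas phase. The third stands at a barrier of 22.5 kcal/mol above the separated molecules, in electronic energy at ωB97X-D/6-311+G(d,p)//B3LYP-D3(BJ)/def2-SVP in the gas phase. The fourth ends on a barrier of 24.1 kcal/mol above the separated molecules, in electronic energy at ωB97X-D/def2-TZVP//B3LYP-D3(BJ)/def2-SVP in the gas phase.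

The energy of the whole step remains, with the levels taken in the same order. For the level of the geometry, the calculation has a -24.4 kcal/mol reaction energy between the separate, relaxed molecules of the two sides, in electronic energy at B3LYP-D3(BJ)/def2-SVP in the gas phase. The first single point has a -31.3 kcal/mol reaction energy between the separate, relaxed molecules of the two sides, in electronic energy at M06-2X/6-31G(d)//B3LYP-D3(BJ)/def2-SVP in the gas phase. The second comes to a -27.7 kcal/mol reaction energy between the separate, relaxed molecules of the two sides, in electronic energy at M06-2X/6-311+G(d,p)//B3LYP-D3(BJ)/def2-SVP in the gas phase. The third stands at a -25.6 kcal/mol reaction energy between the separate, relaxed molecules of the two sides, in electronic energy at ωB97X-D/6-311+G(d,p)//B3LYP-D3(BJ)/def2-SVP in the gas phase. The fourth ends on a -24.4 kcal/mol reaction energy between the separate, relaxed molecules of the two sides, in electronic energy at ωB97X-D/def2-TZVP//B3LYP-D3(BJ)/def2-SVP in the gas phase.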